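Before any energy, the drawing itself: `CC(C)O[C:4]1=[CH:6][CH2:7][N:2]=[N:5][C@H:9]1C>>CC(C)O/[C:4]([CH:6]=[CH2:7])=[CH:9]\C.[N:2]#[N:5]`. C4 carries the isopropoxy group through its oxygen. C9, joined to C4, carries a methyl group and one hydrogen. C7 is a bare methylene between C6 and N2, and C6 is a ring carbon with one hydrogen. The reactant ring has six members.

Which bonds have to change? Reading the two sides against each other, C7-N2 breaks and C9-N5 breaks. C7-C6 rises to a double bond, and C4-C9 rises to a double bond. C6-C4 drops to a single bond. N5-N2 goes from the double bond of the ring to the triple bond of the departing molecule. The step drawn here, read from left to right, is a retro-Diels-Alder loss of dinitrogen from a 3,6-dihydropyridazine to a diene.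

Three questions stay open for a sceptic: how high the pass lies, where it lies, and how the two breaking bonds share the work. What could be said from the structures alone? A forecaster tried, and its reasoning is worth setting out before any number comes in.

The forecaster reasoned that the step would run strongly downhill because dinitrogen leaves. It expected the transition state to come early for that reason. The forecaster reasoned that a bond at the more substituted carbon would be weaker. It also thought that the oxygen on C4 would help the partial allylic character developing at C9, probably mistakenly, since C4 is the middle carbon of that allyl unit, where a donor gives little resonance stabilisation. It expected C9-N5 to run ahead of C7-N2. It thought that C7-N2 would then follow within the same event, in one stage, with no intermediate along the way. The forecaster judged that the six-electron pericyclic route would be allowed. The forecaster thought that the oxygen and the methyl group would lower the barrier somewhat from that of an unsubstituted ring. It guessed a single figure for that barrier.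

Each of those claims needs a number, and a number needs its terms. What follows is electronic energy at B3LYP-D3(BJ)/def2-SVP in the gas phase wherever nothing else is named, with each barrier counted from the minimum at the reactant end of the path. The bond orders are of Wiberg's kind, in the IAO basis.

The first thing to pin down is the place of the saddle point on the path. The transition state comes at 28% of the stretch of the path in which the bonds change. As for that placing, the blind forecast that the transition state would be early holds: judged by how far the bond changes have come, the transition state is early.

What does the molecule look like at that spot? C7-N2 and C9-N5 are the things to inspect: 28% into the stretch of the path in which the bonds change, the electronic energy at B3LYP-D3(BJ)/def2-SVP in the gas phase stands at 10.3 kcal/mol above the minimum at the reactant end of the path; C7-N2 is 1.80 Å long (bond order 0.60), C9-N5 is 1.90 Å long (0.55).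

And how high is that pass? The calculation gives a 10.3 kcal/mol barrier in electronic energy above the minimum at the reactant end of the path at B3LYP-D3(BJ)/def2-SVP in the gas phase. Beside it stands a 14.0 kcal/mol barrier in electronic energy above the minimum at the reactant end of the path at ωB97M-V/def2-TZVP//B3LYP-D3(BJ)/def2-SVP in the gas phase. On the height, the blind forecast of 30.0 kcal/mol for the barrier in electronic energy above the minimum at the reactant end of the path at B3LYP-D3(BJ)/def2-SVP in the gas phase came out 19.7 kcal/mol too high.

Is there a resting place anywhere on the way from the reactant end to the product end? The blind forecast that the path would run in one stage holds: the path runs in one stage.

That leaves the sharing of the work between the two breaking bonds, and here a sceptic has to be strict. At the transition state, C9-N5 and C7-N2 are about equally far along. Taken along the whole stretch, C9-N5 reaches half of its change at 33% of the stretch of the path in which the bonds change, and C7-N2 reaches half of its change at 35% of that stretch. For the sequence of the two, the blind forecast that C9-N5 would change before C7-N2 along the path stays open: the calculation does not settle it.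

Where do C7-N2 and C9-N5 stand toward the close of the stretch? The same distances and bond orders answer: 96% into the stretch of the path in which the bonds change, the electronic energy at B3LYP-D3(BJ)/def2-SVP in the gas phase stands at 18.3 kcal/mol below the minimum at the reactant end of the path; C7-N2 is 2.58 Å long (bond order 0.05), C9-N5 is 2.51 Å long (0.06).

At 96% of that stretch the path is not yet at its end: the energy there lies 12.5 kcal/mol above the minimum at the product end of the path. The step as a whole comes out at a -30.8 kcal/mol reaction energy in electronic energy between the minima at the two ends of the path at B3LYP-D3(BJ)/def2-SVP in the gas phase.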